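The one bond to be made in `C[C:5]#[N+:2][CH-:4][C:6](C1CCCC1)=[CH2:8]>>C[C:5]1=[N:2][CH:4]=[C:6](C2CCCC2)[CH2:8]1` is C5-C8, and the multiple bonds that have to give way are C5-N2 and C6-C8. The step drawn here, read from left to right, is a 1,5-electrocyclisation of a C-vinyl nitrile ylide. The reactant is an open chain in which C5, N2, C4, C6 and C8 stand in that sequence. C5 carries a methyl group and is joined to N2 by a triple bond. N2 bears the formal positive charge and has C4 as its other neighbour. C4 bears the formal negative charge and one hydrogen, and a single bond links it to C6. C6 carries a cyclopentyl group, attached through one of its ring carbons, and is joined to C8 by a double bond. C8 is a methylene end with two hydrogens. C5 and C8, the two ends of this chain, are unbonded in the reactant as drawn. C5-N2 drops to a double bond. C6-C8 drops to a single bond. C4-C6 rises to a double bond. C4-N2 is drawn as a single bond on both sides of the arrow. The product is neutral and holds a new ring of five atoms, closed by the new bond C5-C8. In it C5 keeps its methyl group, C4 its hydrogen and C6 its cyclopentyl group, and C8 is a ring methylene between C5 and C6. Barriers from the reactant at its lowest located minimum, in electronic energy, in the gas phase, on geometries optimised at B3LYP-D3(BJ)/def2-SVP. This step's barrier is 14.5 kcal/mol at M06-2X/def2-TZVP and 11.5 kcal/mol at ωB97M-V/def2-TZVP: it moves by -3.0 kcal/mol. Among the 66 steps of its class computed alike the median move is -2.8 kcal/mol; between -3.2 kcal/mol and -2.6 kcal/mol lie eight of ten: this step lies inside that span. In eight of ten or more of these steps the class's median, added to the barrier at M06-2X/def2-TZVP, gave the barrier at ωB97M-V/def2-TZVP to within 0.4 kcal/mol: on a next step of the class computed alike allow for that much. On this step itself 14.5 kcal/mol with the median added gives 11.7 kcal/mol, 0.2 kcal/mol from the 11.5 kcal/mol at ωB97M-V/def2-TZVP: within that allowance; without the median added the miss is 3.0 kcal/mol; this step is one of the 66 steps counted.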